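`CCC(=O)[C:4]1=[CH:8][O:3][C:2]1(C)C>>CCC(=O)[C:4]([CH:8]=[O:3])=[C:2](C)C`

`C[C:2]1(C)[O:3][CH:8]=[C:4]1C1CCC1>>C[C:2](C)=[C:4](C1CCC1)[CH:8]=[O:3]`

Taken from left to right as drawn, each of the two reactions is a four-electron ring opening of a 2H-oxete.

Both reactions share one reacting core, and its atoms carry the same labels in each. The left-hand side of each is a four-membered ring of three carbons and one oxygen. Around that ring stand C2, O3, C8 and C4: C2 carries two methyl groups, O3 joins C2 to C8, C8 carries one hydrogen and is double-bonded to C4, and C4 is single-bonded to C2. The right-hand side of each has no oxygen-containing ring. O3-C2 breaks, and it is the one bond that is gone. The right-hand side has two double bonds that the left-hand side has not: O3-C8 rises to a double bond, and C4-C2 rises to a double bond. C8 is an aldehyde carbon on the right-hand side. C8-C4 drops to a single bond. The one group that is changed sits on C4, an atom whose bonds change, on both sides of each reaction. In the propanoyl member it is a propanoyl group, joined to C4 through its carbonyl carbon; in the cyclobutyl member it is a cyclobutyl ring, joined to C4 through one ring carbon.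

Lower means further towards the negative; at 1.0 kcal/mol or less apart, two reaction energies are too close to call; one definition serves both members: right-hand side less left-hand side, taken between the reactant and the product, each at its lowest located minimum; reactants and products keep their gas-phase structures, and the solvent model is applied to these in a single-point calculation; the reaction energies compared are electronic ones, from the single level B3LYP-D3(BJ)/def2-SVP. The reaction energies in the gas phase are -16.0 kcal/mol (the propanoyl member) and -20.9 kcal/mol (the cyclobutyl member): a difference of 4.9 kcal/mol, and the cyclobutyl member lies lower. Taken in a conductor-like polarizable continuum model of toluene, the reaction energy is -16.5 kcal/mol in the propanoyl member's case and -21.3 kcal/mol in the cyclobutyl member's; the two differ by 4.8 kcal/mol, with the cyclobutyl member the lower. On paper, the cyclobutyl member's reaction forwards and the propanoyl member's backwards add up to an exchange, whose energy is the cyclobutyl member's reaction energy less the propanoyl member's. Between the gas phase and the conductor-like model of toluene the shifts in reaction energy are -0.5 kcal/mol for the propanoyl member, -0.4 kcal/mol for the cyclobutyl member; with its sign, the difference is -4.9 kcal/mol before and -4.8 kcal/mol after the change, 0.1 kcal/mol apart. The count for this class covers 367 pairs built from 263 reactions: the median sizes are 0.5 kcal/mol for the shift of a reaction energy and 0.3 kcal/mol for the change of a difference; in eight pairs out of ten the change stays at 0.6 kcal/mol or less; 302 pairs can be ranked in the gas phase, and in the conductor-like model of toluene the ranking is unchanged in 294, reversed in none and lost, as too close, in 8; this pair was itself counted for the class. For a pair of the class that was not counted, estimate the difference in the conductor-like model of toluene by the one in the gas phase; eight times out of ten the two lie within 0.6 kcal/mol; the lower member stays the lower in 294 of 302 pairs that can be ranked; for a single reaction energy the median shift is 0.5 kcal/mol: above a difference's 0.3 kcal/mol, yet under twice that; agreement between the two settings is counted; the accuracy of the continuum model is a separate matter. For this pair the rule is off by 0.1 kcal/mol, a miss within the 0.6 kcal/mol that covers eight pairs in ten; in the gas phase as in the conductor-like model of toluene, the lower reaction energy belongs to the cyclobutyl member.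

How often such an estimate holds was counted on some computed cases of the class; for further cases it may hold less often.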